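`CC/[C:11]([CH:4]=[CH2:9])=[CH:7]/[CH:10]=[CH:8]\[CH3:2]>>CC[C:11](=[CH:4]/[CH3:9])/[CH:7]=[CH:10]\[CH:8]=[CH2:2]`

`CCOC(=O)/[C:11]([CH:4]=[CH2:9])=[CH:7]/[CH:10]=[CH:8]\[CH3:2]>>CCOC(=O)[C:11](=[CH:4]/[CH3:9])/[CH:7]=[CH:10]\[CH:8]=[CH2:2]`

The pair shown is made of two reactions of a single class: from left to right as drawn, a [1,7]-sigmatropic hydrogen shift each time.

The single change between the two reactions is the group on C11: the ethyl member carries an ethyl group there, the ethoxycarbonyl member an ethoxycarbonyl group, attached through its carbonyl carbon. On the left-hand side of each reaction stands an open chain of seven carbons, running C9, C4, C11, C7, C10, C8, C2, with double bonds C4-C9, C7-C11 and C8-C10; C9 is a methylene end and C2 a methyl end that holds H2. On the right-hand side stands the same chain with C9 as the methyl end and C2 as the methylene end. H2-C9 is a new bond on the right-hand side, and H2-C2 is lost. Along the chain, C2-C8, C10-C7 and C11-C4 each rise to a double bond, while C8-C10, C7-C11 and C4-C9 each drop to a single bond. In both members the changed group sits on C11, an inner carbon of the chain: on the left-hand side C11 is double-bonded to C7, on the right-hand side to C4. C11 is thus itself an atom whose bonds change. It stands two bonds from C9 and four bonds from C2.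

Either member's reaction energy is a difference between the reactant and the product, each at its lowest located minimum: right-hand side less left-hand side; neither the kind of energy nor the medium changes: each number is an electronic reaction energy in the gas phase; lower means further towards the negative; at 1.0 kcal/mol or less apart, two reaction energies are too close to call; the same structures, those optimised at B3LYP-D3(BJ)/def2-SVP, are used at both levels. Taken at B3LYP-D3(BJ)/def2-SVP, the reaction energy is 2.6 kcal/mol in the ethyl member's case and 0.6 kcal/mol in the ethoxycarbonyl member's; the ethoxycarbonyl member's reaction energy is the lower of the two, by 2.0 kcal/mol. At ωB97M-V/def2-TZVP the ethyl member shows a reaction energy of 0.8 kcal/mol, the ethoxycarbonyl member one of -2.1 kcal/mol; the ethoxycarbonyl member's reaction energy is the lower of the two, by 2.9 kcal/mol. On paper, the ethoxycarbonyl member's reaction forwards and the ethyl member's backwards add up to an exchange, whose energy is the ethoxycarbonyl member's reaction energy less the ethyl member's. The shifts from B3LYP-D3(BJ)/def2-SVP to ωB97M-V/def2-TZVP are -1.8 kcal/mol (the ethyl member) and -2.7 kcal/mol (the ethoxycarbonyl member); that takes the difference from -2.0 kcal/mol to -2.9 kcal/mol: a change of 0.9 kcal/mol. In this class, where 164 pairs of 66 reactions are counted, a pair's difference changes by a median of 1.2 kcal/mol, against 0.7 kcal/mol for a reaction energy alone, both as sizes; in eight pairs out of ten the change is 2.3 kcal/mol or less; of 96 pairs with a lower member at B3LYP-D3(BJ)/def2-SVP, that member is still the lower at ωB97M-V/def2-TZVP in 80, the other one in none, and the call is too close in 16; that count includes this pair. For one more pair from the class, the difference at B3LYP-D3(BJ)/def2-SVP is kept as the estimate at ωB97M-V/def2-TZVP, with 2.3 kcal/mol either way covering eight cases out of ten; in 80 of the 96 ranked pairs the lower member stays the same; in this class one reaction energy alone shifts no more than a difference changes: 0.7 kcal/mol against 1.2 kcal/mol in the median; what is measured is the change of level, not the error of either level. This pair: a change of 0.9 kcal/mol in the difference, within the 2.3 kcal/mol that covers eight pairs in ten; the ethoxycarbonyl member stays the lower member, at B3LYP-D3(BJ)/def2-SVP and at ωB97M-V/def2-TZVP.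

How often such an estimate holds was counted on some computed cases of the class; for further cases it may hold less often.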